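Which groups sit on the reacting atoms of `N#Cc1cccc([CH2:7][OH:9])c1.C/[CH:6]=[N:5]/C>>N#Cc1cccc([CH:7]=[O:9])c1.C[CH2:6][NH:5]C`? On the left, C7 is a carbon that bears a six-membered carbon ring, the hydrogen H7, a second hydrogen without a label, and the oxygen O9, and O9 in turn bears H9. The ring also carries a cyano group, and one ring carbon stands between the carbon with the cyano group and the carbon with C7. The other molecule, `C/[CH:6]=[N:5]/C`, is an imine. Its carbon C6 bears a methyl group and one hydrogen, its nitrogen N5 bears another methyl group, and a double bond joins C6 to N5.

What stands on the right? The product `N#Cc1cccc([CH:7]=[O:9])c1` is an aldehyde: C7 keeps the ring and its unnamed hydrogen and has a double bond to O9, which bears no hydrogen. The product `C[CH2:6][NH:5]C` is a secondary amine: C6 now bears the former H7 beside its own hydrogen and its methyl group, N5 bears the former H9 beside its methyl group, and a single bond joins C6 to N5.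

Where has each hydrogen gone? H7 has passed from carbon to carbon, from C7 to C6, and H9 has passed from oxygen to nitrogen, from O9 to N5. The alcohol gives up two hydrogens and the imine takes them up, and the same two molecules leave as aldehyde and amine.

What stays as it was? The cyano group, the six-membered ring and both methyl groups of the imine stand unchanged on the two sides of the arrow.

How many steps does this take? The calculation has one step with one saddle point, and both hydrogens change places in that same step.

How high is that saddle point?

Energies are electronic, at B3LYP-D3(BJ)/def2-SVP; the barrier is counted from the complex of the two partners; each number in a solvent rests on single points at the gas-phase geometries and is set against the gas phase; 0.5 kcal/mol or less counts as about the same. The calculation gives this step a barrier of 32.0 kcal/mol in the gas phase.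

For acetonitrile, the conductor-like model lowers the barrier by 1.7 kcal/mol; SMD lowers it by 2.0 kcal/mol. For toluene, the conductor-like model lowers the barrier by 0.9 kcal/mol; SMD lowers it by 0.9 kcal/mol. Of the two solvents in the conductor-like model, acetonitrile gives the lower barrier, by 0.8 kcal/mol.

Charges are IAO charges. The named atoms are the hydrogens H7 and H9, the carbon C7 and oxygen O9 of the alcohol, and the carbon C6 and nitrogen N5 of the imine; H7-C7 and O9-H9 break, H7-C6 and H9-N5 form, C7-O9 rises to a double bond and C6-N5 drops to a single bond. The named atoms bear about as much charge, whatever its sign, at the transition state as at the reactant end of the path. Of every 100 steps computed alike whose named atoms bear about as much charge, signs aside, at the transition state, acetonitrile in the conductor-like model lowers the barrier in 47, leaves it about the same in 35 and raises it in 18: this step is one of the 47 with the lower barrier; in SMD acetonitrile lowers this step's barrier.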